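The forecaster saw the two drawn molecules, the product, the bonds that change, the level and the medium; it saw no energy, no length and no bond order from the calculation. The reaction is `Cl[C:5]#[N+:2][O-:9].O=C(Oc1ccccc1)[CH:7]=[CH2:4]>>O=C(Oc1ccccc1)[C@H:7]1[O:9][N:2]=[C:5](Cl)[CH2:4]1`. As drawn, one molecule carries a chlorine on C5, which is triply bonded to N2, and N2 bears O9 with a formal negative charge. The other molecule is a phenyl ester whose carbonyl carbon is attached to C7, and C7 is doubly bonded to the methylene carbon C4. In what comes next, partner A is `[O-:9][N+:2]#[C:5]Cl`, which bears N2, C5 and O9, and partner B is `[CH2:4]=[CH:7]C(=O)Oc1ccccc1`, which bears C4 and C7. In the product C5-C4 is a new bond and O9-C7 is a new bond, so a ring of five atoms closes, made of C5, N2, O9, C7 and C4. C5-N2 drops to a double bond, and C4-C7 drops to a single bond.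

The forecaster reasoned that additions of this kind to an alkene bearing an ester group release energy and should therefore pass through an early transition state with long forming bonds. It thought that the ester group draws electron density out of the double bond and, mistakenly, that the carbon end of the three-atom unit carries the larger share of the nucleophilic orbital, which in a nitrile oxide is in fact largest on the oxygen. The bond from C5 to the unsubstituted carbon C4 was therefore expected to be the shorter of the two at the saddle point, and the bond from O9 to the ester-bearing C7 was expected to be the longer one. For the barrier, the forecaster assumed that the chlorine on C5 would change the height only slightly. It reasoned that the enthalpic part would be small and that the loss of translational and rotational freedom on joining two molecules would add a large entropic penalty.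

In the calculation the path runs in one stage, and the saddle point, in which the reacting atoms form a ring of five atoms and the ester carbonyl group is s-cis to the C4-C7 double bond, has a single imaginary frequency of 345i cm-1. The optimised saddle point shows a C5-C4 distance of 2.24 Å at the transition state. On this carbon-carbon contact, the forecast of 2.17 Å for C5-C4 is 0.07 Å shorter than the calculated value and counts as a hit. The second contact comes out as an O9-C7 distance of 2.49 Å. The forecast of 2.38 Å for O9-C7 is 0.11 Å shorter than the calculated value and counts as a hit. At the far end the ring has a C5-C4 distance of 1.50 Å at the product end of the path and an O9-C7 distance of 1.46 Å.

How far the bonding has come is the next question; the bond orders are of Wiberg's kind, in the IAO basis and the charges are IAO charges, at B3LYP-D3(BJ)/def2-SVP. By this count C5-C4 has made 26% of its change in bond order at the transition state, and O9-C7 has made 17% of its change in bond order. The ring bonds already present have a C5-N2 bond order of 2.07, a C4-C7 bond order of 1.67 and an O9-N2 bond order of 1.44. On average the two forming bonds stand at 21% of their change in bond order. As to the place of the saddle point on the path, the blind forecast that the transition state would be early holds: the saddle point is early.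

What remains is the height of the climb, and here energies are given in free energy (harmonic, 1 M) at ωB97M-V/def2-TZVP//B3LYP-D3(BJ)/def2-SVP in the gas phase, unless something else is named, and a barrier is counted from the separated molecules. Bending the two molecules into their saddle-point shapes costs unequal amounts: the electronic distortion energy of partner B at B3LYP-D3(BJ)/def2-SVP in the gas phase, 2.8 kcal/mol, is smaller than that of partner A, 11.3 kcal/mol. Against this stands an electronic interaction energy of -13.0 kcal/mol between the two distorted partners at the transition state at B3LYP-D3(BJ)/def2-SVP in the gas phase. The ring closure ends with a reaction energy of -41.8 kcal/mol in free energy (harmonic, 1 M) between the separate, relaxed molecules of the two sides at ωB97M-V/def2-TZVP//B3LYP-D3(BJ)/def2-SVP in the gas phase. For the climb itself the calculation gives a barrier of 18.7 kcal/mol in free energy (harmonic, 1 M) above the separated molecules at ωB97M-V/def2-TZVP//B3LYP-D3(BJ)/def2-SVP in the gas phase. Set against that value, the blind forecast of 21.5 kcal/mol for the barrier in free energy (harmonic, 1 M) above the separated molecules at ωB97M-V/def2-TZVP//B3LYP-D3(BJ)/def2-SVP in the gas phase lies 2.8 kcal/mol over the calculated value.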